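In `O=C1CC[N+:3](=[CH2:6])[N-:5]1.N#CC[CH:4]=[CH2:7]>>N#CC[C@@H:4]1[CH2:6][N:3]2CCC(=O)[N:5]2[CH2:7]1` you have to make two new bonds, C6-C4 and N5-C7. Nothing has to be broken outright, but two double bonds are affected: C6-N3 drops to a single bond and C4-C7 drops to a single bond. Take a pencil and draw the partners with me. Take `[CH2:6]=[N+:3]1CCC(=O)[N-:5]1`, a ring of five atoms with a carbonyl group in it. N3 in that ring carries the positive formal charge and holds C6, a methylene end, by a double bond. N5, its ring neighbour, carries the negative formal charge and is bonded to the carbonyl carbon. Now the other partner, `[CH2:7]=[CH:4]CC#N`: C4 and C7 are the two alkene carbons, C7 is the terminal methylene and C4 bears the cyanomethyl group. Read the labels and you see the pairing: the methylene carbon C6 meets C4, and N5 meets the terminal C7. The ring that closes runs through C4, C6, N3, N5 and C7. The product, `N#CC[C@@H]1CN2CCC(=O)N2C1`, has two rings of five atoms each, and they share one bond.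

As drawn, from left to right, this step is a 1,3-dipolar cycloaddition of an azomethine imine to an alkene.

Two conventions for our walk along the path. The level is B3LYP-D3(BJ)/def2-SVP in the gas phase, the energies are given in electronic energy and a barrier is counted from the complex of the two partners, unless something else is named. The bond orders are of Wiberg's kind, in the IAO basis and the charges are IAO charges.

Keep your eye on C6 and C4, and on N5 and C7: at 3% of the stretch of the path in which the bonds change, the electronic energy at B3LYP-D3(BJ)/def2-SVP in the gas phase is 8.5 kcal/mol above the complex of the two partners, with C6-C4 at 2.86 Å (bond order 0.05), N5-C7 at 2.61 Å (0.06). Walk on with those same atoms in view. Where does the transition state lie? The transition state comes at 51% of the stretch of the path in which the bonds change. How high is it? The computed path has an 18.9 kcal/mol barrier in electronic energy above the complex of the two partners at B3LYP-D3(BJ)/def2-SVP in the gas phase. Beside it stands a 21.1 kcal/mol barrier in electronic energy above the complex of the two partners at ωB97M-V/def2-TZVP//B3LYP-D3(BJ)/def2-SVP in the gas phase. Early or late, then? Early or late is judged here by the bond orders: on average the two forming bonds have come 38% of their way at the transition state (early under 40%, late over 60%), which makes it early; the place on the way, in per cent of the stretch, is a second measure. Along the path the bonds change in one stage.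

Go on along the path and look at C6-C4 and N5-C7 once more: at 98% of the stretch of the path in which the bonds change, the electronic energy at B3LYP-D3(BJ)/def2-SVP in the gas phase is 14.8 kcal/mol below the complex of the two partners, with C6-C4 at 1.59 Å (bond order 0.95), N5-C7 at 1.59 Å (0.90). Mind you, at 98% of that stretch the path is not yet at its end: the energy there lies 14.1 kcal/mol above the minimum at the product end of the path. Over the whole step the calculation gives a reaction energy of -28.9 kcal/mol in electronic energy between the minima at the two ends of the path at B3LYP-D3(BJ)/def2-SVP in the gas phase.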